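Notes to self on one step: `COC(=O)O[C:7]1=[CH:2][CH:4]=[CH:8][C@:9]1(C)[C:6](=O)OC>>COC(=O)O[C@@:7]1([C:6](=O)OC)[CH:2]=[CH:4][CH:8]=[C:9]1C`.

The forecaster thought that the ester carbon C6 would simply move from C9 over to its neighbour C7. Reading the drawing, the ring has five carbons: C7, C2, C4, C8 and C9. On the left C9 carries the methyl group and the ester group, and C7 carries the carbonate oxygen. On the right C7 carries both the carbonate oxygen and the ester group, and C9 keeps the methyl group alone. C6-C9 breaks and C6-C7 forms. C7-C2 and C4-C8 drop to single bonds, and C2-C4 and C9-C8 rise to double bonds.

As drawn, from left to right, this step is a [1,5]-sigmatropic shift of an acyl group around a cyclopentadiene ring.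

The forecaster reasoned that an ester group would migrate more easily than an alkyl group because its carbonyl would let the bridging carbon interact with the ring. The barrier should then sit well below that of a methyl shift and above that of a simple hydrogen shift. The carbonate oxygen on C7 should donate into the diene of the reactant and stabilise it. In the product that oxygen would sit on a saturated carbon, and the methyl group on C9 would take over the conjugation with the diene. The forecaster concluded that the two sides would lie close in energy and that the transition state would be central. The forecaster argued that quaternary termini would make both partial bonds long and roughly equal. The breaking bond to C9 was expected to be a shade longer than the forming bond to C7.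

Now the height of the step. The level is ωB97X-D/def2-TZVP//B3LYP-D3(BJ)/def2-SVP in the gas phase and the energies are given in electronic energy, unless something else is named; a barrier is counted from the reactant at its lowest located minimum. For the climb itself, the barrier in electronic energy above the reactant at its lowest located minimum in the gas phase, always with the saddle point and the minima on both sides as optimised at B3LYP-D3(BJ)/def2-SVP, comes to 30.2 kcal/mol at B3LYP-D3(BJ)/def2-SVP, 31.8 kcal/mol at M06-2X/6-311+G(d,p), 31.0 kcal/mol at M06-2X/6-31G(d), 32.4 kcal/mol at ωB97X-D/def2-SVP and 33.4 kcal/mol at ωB97X-D/def2-TZVP. The blind forecast of 27.0 kcal/mol for the barrier in electronic energy above the reactant at its lowest located minimum at ωB97X-D/def2-TZVP//B3LYP-D3(BJ)/def2-SVP in the gas phase lies 6.4 kcal/mol under the calculated value. Across the whole step the calculation gives a reaction energy of 0.8 kcal/mol in electronic energy between the separate, relaxed molecules of the two sides at ωB97X-D/def2-TZVP//B3LYP-D3(BJ)/def2-SVP in the gas phase.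

Next, the shape of the path. The path has a single stage. The saddle point itself carries a single imaginary frequency of 604i cm-1.

Now the forming bond. The product holds C6-C7 at 1.54 Å at the product end of the path, and the saddle point has C6-C7 at 1.94 Å at the transition state. The forecast of 2.15 Å for C6-C7 is 0.21 Å longer than the calculated value.

The breaking bond gets the same treatment. The reactant holds C6-C9 at 1.53 Å at the reactant end of the path, and the saddle point has C6-C9 at 1.96 Å at the transition state. The forecast of 2.20 Å for C6-C9 is 0.24 Å longer than the calculated value.

The motion across the saddle involves both of them: C6-C7 makes up 51% of the stretching of the two forming and breaking bonds in the imaginary mode, and C6-C9 makes up 49% of the stretching of the two forming and breaking bonds in the imaginary mode.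

That leaves the question of how far the electrons have moved. The bond orders are of Wiberg's kind, in the IAO basis and the charges are IAO charges, at B3LYP-D3(BJ)/def2-SVP. The saddle point has a bond order of 0.39 for C6-C7 at the transition state and a bond order of 0.39 for C6-C9. Inside the ring come a bond order of 1.33 for C9-C8 and a bond order of 1.43 for C2-C4. Beside them stand a bond order of 1.32 for C7-C2 and a bond order of 1.44 for C4-C8.

Measured as progress along the path, C6-C7 has covered 42% of the way to its product bond order, and C6-C9 has covered 58% of the way to its product bond order. On average the two forming and breaking bonds stand at 50% of their change in bond order, with a synchronicity of 0.84 at the transition state. The blind forecast that the transition state would be central holds: this is a central transition state.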